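`CC(C)(C)[N+:3](=[CH2:4])[O-:7].FC(F)(F)[C:6]#[CH:8]`

The bonds to be made and broken run between the labelled atoms N3, C4, O7, C6 and C8 in `CC(C)(C)[N+:3](=[CH2:4])[O-:7].FC(F)(F)[C:6]#[CH:8]>>CC(C)(C)[N:3]1[CH2:4][CH:8]=[C:6](C(F)(F)F)[O:7]1`. As drawn, from left to right, this step is a 1,3-dipolar cycloaddition of a nitrone to an alkyne. The nitrone `[CH2:4]=[N+:3]([O-:7])C(C)(C)C` brings the three atoms C4, N3 and O7. C4 is a methylene carbon with two hydrogens, joined to N3 by a double bond. N3 carries a formal positive charge and a tert-butyl group, and O7, bonded to N3, carries a formal negative charge. The alkyne `[CH:8]#[C:6]C(F)(F)F` brings C8 and C6, joined by a triple bond. C8 is the terminal carbon and bears one hydrogen, and C6 bears the trifluoromethyl group. Two bonds form, and none breaks as drawn. C4-C8 is a new bond that joins the methylene carbon of the nitrone to the terminal carbon of the alkyne. O7-C6 is a new bond that joins the oxygen to the alkyne carbon bearing the trifluoromethyl group. On the nitrone side, C4-N3 drops to a single bond. On the alkyne side, C8-C6 is drawn as a triple bond in the reactant and as a double bond in the product. At the saddle point the reacting atoms form a ring of five atoms. The product `CC(C)(C)[N:3]1[CH2:4][CH:8]=[C:6](C(F)(F)F)[O:7]1` holds a new five-membered ring, in the sequence N3, C4, C8, C6, O7, and both formal charges are gone. Its one double bond lies inside the ring, with the hydrogen on one end and the trifluoromethyl group on the other, and the tert-butyl group stays on the ring nitrogen. Counted from the separated molecules: electronic energies, gas phase, geometries from B3LYP-D3(BJ)/def2-SVP throughout. +5.1 kcal/mol: by so much this step's barrier moves from B3LYP-D3(BJ)/def2-SVP, 2.9 kcal/mol, to ωB97M-V/def2-TZVP, 8.0 kcal/mol. Over 194 steps of the class, computed alike, that change has a median of +4.8 kcal/mol; its middle eight tenths run from +3.5 kcal/mol to +5.6 kcal/mol: this step lies inside that span. For a next step of this class computed alike: add the class's median to the barrier at B3LYP-D3(BJ)/def2-SVP and allow for 1.3 kcal/mol: so near the sum came to the barrier at ωB97M-V/def2-TZVP in eight of ten or more of these steps. For this step too the sum came within the allowance: 7.7 kcal/mol, 0.3 kcal/mol from its barrier at ωB97M-V/def2-TZVP.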